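Which bonds have to be made and broken in `CCC(=O)c1cc[c:9]([O:5][C:1](SC)=[S:6])cc1>>CCC(=O)c1cc[c:9]([S:6][C:1](SC)=[O:5])cc1`? C9-S6 has to form, and C9-O5 has to break. As drawn, from left to right, this step is a 1,3 shift of an aryl group from oxygen to sulfur in O-aryl thiono compounds.

Now look closely at the reactant, `CCC(=O)c1cc[c:9]([O:5][C:1](=[S:6])SC)cc1`. What do you find at C9? It is a carbon of a six-membered aromatic ring, and it carries O5. Para to C9, the ring carries a propanoyl group, a ketone with an ethyl chain. O5 links the ring to C1 through two single bonds, one to C9 and one to C1. And what does C1 bear? It has three neighbours: O5 by a single bond, S6 by a double bond, and the sulfur of a methylthio group by a single bond. S6 is terminal, bonded to C1 alone. How far apart are C9 and S6 as drawn? You count three bonds between them: C9-O5, O5-C1 and C1-S6.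

What is new in the product, `CCC(=O)c1cc[c:9]([S:6][C:1](=[O:5])SC)cc1`? C9 now bears S6, and S6 links the ring to C1. C1-S6 drops to a single bond. O5-C1 rises to a double bond, and O5 is now a carbonyl oxygen, bonded to C1 alone.

The geometries come from B3LYP-D3(BJ)/def2-SVP; the barriers, electronic energies in the gas phase, count from the reactant at its lowest located minimum. Between B3LYP-D3(BJ)/def2-SVP and ωB97M-V/def2-TZVP this step's barrier moves by +1.3 kcal/mol: from 38.5 kcal/mol to 39.8 kcal/mol. That move has a median of +1.6 kcal/mol in its class (253 steps computed alike) and runs from +1.0 kcal/mol to +2.2 kcal/mol in eight of ten: this step lies inside that span. The barrier at ωB97M-V/def2-TZVP of a next step computed alike is estimated by its barrier at B3LYP-D3(BJ)/def2-SVP with the class's median added, give or take 0.6 kcal/mol: in eight of ten cases or more a counted step stayed within the allowance. Taken as it is, this step's barrier at B3LYP-D3(BJ)/def2-SVP misses the one at ωB97M-V/def2-TZVP by 1.3 kcal/mol; the sum comes to 40.1 kcal/mol with the median, 0.3 kcal/mol away: within the allowance. This step is itself among the 253 steps counted.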